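`CC(C)(C)Oc1cc[c:8](-[c:5]2[n:9][o:1][c:4](=O)[o:3]2)o1>>CC(C)(C)Oc1cc[c:8]([N:9]=[C:5]=[O:3])o1.O=[C:4]=[O:1]`

`O=[c:4]1[o:1][n:9][c:5](-[c:8]2ccc(C(F)(F)F)o2)[o:3]1>>O=[C:4]=[O:1].FC(F)(F)c1cc[c:8]([N:9]=[C:5]=[O:3])o1`

Each of the two reactions drawn here, read from left to right, is a loss of carbon dioxide from a dioxazolone to an isocyanate (the Lossen type).

What stays the same in the tert-butoxy member and the trifluoromethyl member is the reacting core. Each reactant consists of two five-membered rings, a furan ring and a dioxazolone ring, joined by one carbon-carbon bond. In the dioxazolone ring, C5 is bonded to N9 and O3, N9 to O1, and both O1 and O3 to C4, which also carries a carbonyl oxygen outside the ring. C5 is joined to the furan carbon C8. In both members the C8-N9 bond forms, while C8-C5, N9-O1 and C4-O3 break. C5-O3 rises to a double bond, and O1-C4 rises to a double bond. Each member gives two products: a furyl isocyanate, in which C8 carries N9, N9 is bonded to C5 and C5 to O3; and carbon dioxide, made up of C4, O1 and the carbonyl oxygen. One group differs. The tert-butoxy member has a tert-butoxy group, attached through its oxygen, at the ring position where the trifluoromethyl member has a trifluoromethyl group, attached through its carbon. That position is the furan carbon bonded to the ring oxygen on the side away from C8. This carbon is no reacting atom and is bonded to none: the ring oxygen stands between it and C8. The group stays on this carbon in the isocyanate.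

Both kinds of energy rest on the geometries computed at B3LYP-D3(BJ)/def2-SVP, and the harmonic frequencies are computed there too; the barriers are given at B3LYP-D3(BJ)/def2-SVP, in the gas phase, all of them; the two barriers have the same kind of zero: the reactant at its lowest located minimum; which barrier is the lower is said only for gaps over 1.0 kcal/mol; for the free energies every molecule counts as an ideal gas at 1 atm and 298.15 K. The barriers in electronic energy are 37.8 kcal/mol for the tert-butoxy member and 40.8 kcal/mol for the trifluoromethyl member; between the two lies a gap of 3.0 kcal/mol, the tert-butoxy member being the lower. In free energy the calculation gives 34.6 kcal/mol for the tert-butoxy member and 36.7 kcal/mol for the trifluoromethyl member: the tert-butoxy member has the lower barrier, by 2.1 kcal/mol. The barriers move by -3.2 kcal/mol for the tert-butoxy member and by -4.1 kcal/mol for the trifluoromethyl member between electronic energy and free energy; taken as the trifluoromethyl member's barrier less the tert-butoxy member's, the gap is +3.0 kcal/mol in electronic energy and +2.1 kcal/mol in free energy, a move of 0.9 kcal/mol. With 269 pairs of 190 reactions of this class counted, the same change of the kind of energy moves a barrier by 4.3 kcal/mol in the median and a pair's gap by 0.2 kcal/mol, sizes without sign; eight of ten gaps move by 0.5 kcal/mol or less; of the 63 pairs whose gap is called in electronic energy, the order in free energy is the same in 36, the reverse in none and too close to call in 27; this pair is among those counted. For a further pair of this class, take the gap in electronic energy as the estimate of the gap in free energy, usually to within 0.5 kcal/mol; against a gap's 0.2 kcal/mol, a barrier's own median move is 4.3 kcal/mol: twice as much or more; the 0.5 kcal/mol comes from the spread of the gaps' moves and says nothing of the error of the harmonic treatment. The gap of this pair moves by 0.9 kcal/mol, which lies beyond the 0.5 kcal/mol that covers eight cases of ten; and the order stands: the lower barrier is the tert-butoxy member's in electronic energy and in free energy.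

How often such an estimate holds was counted on some computed cases of the class; for further cases it may hold less often.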